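Student: How high is the barrier when `C[C:4](C)=[CH:3][CH2:1][S@:8](C)=[O:5]` rearranges to `C=CC(C)(C)OSC`, and what does the transition state look like?

Tutor: Let us start where a forecaster started who saw only the two structures. The forecaster pictured one closed ring of five reacting atoms, C1, C3, C4, O5 and S8. It reasoned that both partial bonds would be present in that ring at once. The drawn structures tell what has to happen. C1-S8 breaks, and C4-O5 forms. C3-C1 rises to a double bond, and C4-C3 and S8-O5 drop to single bonds. With labels the whole step is `C[C:4](C)=[CH:3][CH2:1][S@:8](C)=[O:5]>>C[C:4](C)([CH:3]=[CH2:1])[O:5][S:8]C`.

Next the forecaster turned to the substituents. C4 carries two methyl groups, and sulfur carries one. The forecaster reasoned that a tertiary C4 would give a weaker new bond to oxygen, so that the product side should lie above the reactant side. It thought that the two methyl groups would also steady a developing positive character at C4. The forecaster judged the methyl group on sulfur to be a spectator. For the barrier it expected an ordinary pericyclic value, pushed up somewhat by the less stable product. It thought the ordered ring should keep the climb from going beyond that.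

For the geometry, the forecaster expected C1-S8 to be stretched beyond a normal single bond yet still interacting. It expected C4-O5 to stand closer to its final length, lengthened a touch by the tertiary centre. The forecaster held that both bonds would show comparable progress, so it guessed a central transition state.

Now the calculation. The saddle point it finds has C4-O5 at 2.14 Å and C1-S8 at 2.49 Å at the transition state. For reference, the calculation gives a C1-S8 distance of 1.89 Å at the reactant end of the path and a C4-O5 distance of 1.46 Å at the product end of the path. The saddle point carries a single imaginary frequency of 220i cm-1. On the course of the reaction, the path has a single stage.

How far has each bond come? A word on definitions: charges are IAO charges and bond orders are Wiberg bond orders in the IAO basis, at B3LYP-D3(BJ)/def2-SVP. By that count, C4-O5 stands at 32% of its change in bond order at the transition state, and C1-S8 stands at 58% of its change in bond order. On this measure their progress is less even than the forecaster guessed, with C1-S8 ahead. On the pair as a whole, the two forming and breaking bonds have made 45% of their change in bond order on average.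

The question of height needs a convention: unless something else is named, an energy here is an electronic energy at ωB97M-V/def2-TZVP on geometries from B3LYP-D3(BJ)/def2-SVP in the gas phase, and a barrier is counted from the reactant at its lowest located minimum. The calculation gives a barrier of 24.3 kcal/mol in electronic energy above the reactant at its lowest located minimum at ωB97M-V/def2-TZVP//B3LYP-D3(BJ)/def2-SVP in the gas phase. For the two sides it gives a reaction energy of 1.1 kcal/mol in electronic energy between the separate, relaxed molecules of the two sides at ωB97M-V/def2-TZVP//B3LYP-D3(BJ)/def2-SVP in the gas phase.

That leaves the guesses, one at a time. On the height, the blind forecast of 23.0 kcal/mol for the barrier in electronic energy above the reactant at its lowest located minimum at ωB97M-V/def2-TZVP//B3LYP-D3(BJ)/def2-SVP in the gas phase came out 1.3 kcal/mol too low, which counts as a hit. On the new bond, the blind forecast of 2.05 Å for C4-O5 at the transition state came out 0.09 Å too short, which counts as a hit. On the bond to sulfur, the forecast of 2.35 Å for C1-S8 came out 0.14 Å too short, which counts as a hit. On the place of the saddle point along the path, the blind forecast that the transition state would be central holds: this is a central transition state.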